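Let us start with what you can read off the drawing, with no computer at hand: `C1C[C:6](=[O+:5][O-:9])C1.COCC[OH:4]>>COCC[O:4][C:6]1([O:5][OH:9])CCC1`. The partner on the left contains a four-membered carbon ring. C6 is one of its atoms, and two ring methylene groups stand next to it. C6 also carries O5 through a double bond. O5 bears a formal positive charge and is joined to O9, which bears a formal negative charge. The other partner is an alcohol. Its O4 carries H4 and a two-carbon chain, and that chain ends in a methoxy group.

As drawn, from left to right, this step is an addition of the O-H bond of a single water or alcohol molecule across a carbonyl oxide, computed in the gas phase.

Now look at the right-hand side. C6 stays in its ring and carries both O4 and O5. O5 is still joined to O9, and O9 now carries the former H4. The formal charges on O5 and O9 are gone. What has to happen, then? C6-O4 forms, O9-H4 forms and O4-H4 breaks, and C6-O5 drops to a single bond. The ring and the chain with its methoxy group keep all their bonds as drawn.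

Three things are open for you here: where the transition state lies, how high it stands, and how the bonds keep time with one another. Two conventions come in here. What follows is electronic energy at B3LYP-D3(BJ)/def2-SVP in the gas phase, with each barrier counted from the complex of the two partners, wherever nothing else is named. The charges are IAO charges and the bond orders are of Wiberg's kind, in the IAO basis.

Now walk along the path with me, and keep your eye on C6-O4, O9-H4 and O4-H4: at 25% of the stretch of the path in which the bonds change, the electronic energy at B3LYP-D3(BJ)/def2-SVP in the gas phase is 5.5 kcal/mol above the complex of the two partners, with C6-O4 at 2.09 Å (bond order 0.25), O9-H4 at 1.51 Å (0.24), O4-H4 at 1.05 Å (0.64).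

Where, on this passage of H4 from O4 to O9, does the transition state lie? The transition state comes at 32% of the stretch of the path in which the bonds change. How high does the transition state for this transfer of H4 stand? The calculation gives a barrier of 5.8 kcal/mol at B3LYP-D3(BJ)/def2-SVP in the gas phase, in electronic energy, above the complex of the two partners. Right beside it stands a barrier of 5.6 kcal/mol at ωB97M-V/def2-TZVP//B3LYP-D3(BJ)/def2-SVP in the gas phase, in electronic energy, above the complex of the two partners.

How far have C6-O4, O9-H4 and O4-H4 come at that transition state? At the transition state the three forming and breaking bonds stand, on average, at 26% of their change in bond order; under 40% counts as early and over 60% as late, so it is early; the per cent of the stretch measures something else, the place on the way.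

Do O9-H4 and O4-H4 change together or one after the other? Along the path O9-H4 and O4-H4 change together, and at the transition state, O9-H4 and O4-H4 are about equally far along. The path runs in one stage.

Then return to C6-O4, O9-H4 and O4-H4 once more: at 76% of the stretch of the path in which the bonds change, the electronic energy at B3LYP-D3(BJ)/def2-SVP in the gas phase is 19.0 kcal/mol below the complex of the two partners, with C6-O4 at 1.59 Å (bond order 0.81), O9-H4 at 0.99 Å (0.75), O4-H4 at 1.67 Å (0.12).

The point at 76% of that stretch is not the path's end: its energy stands 13.6 kcal/mol above the minimum at the product end of the path. The step as a whole has a -32.6 kcal/mol reaction energy at B3LYP-D3(BJ)/def2-SVP in the gas phase, in electronic energy, between the minima at the two ends of the path.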